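The bonds that have to be made and broken are named by atom label in the drawn reaction `C[Si](C)(C)[N:5]=[N+:8]=[N-:4].CO[C:9](C)=[CH2:7]>>CO[C@:9]1(C)[N:5]([Si](C)(C)C)[N:8]=[N:4][CH2:7]1`. As drawn, from left to right, this step is a 1,3-dipolar cycloaddition of an azide to an alkene.

On the left stand two molecules. The azide is trimethylsilyl azide: a silicon atom carrying three methyl groups is bonded to N5, one end of the chain N5, N8, N4. As drawn, N8 bears the positive formal charge and N4 the negative one, with double bonds linking N5 to N8 and N8 to N4. The alkene carries a methoxy group and a methyl group on C9, and C7 is its methylene end. On the right stands one molecule, a five-membered ring made up of C9, N5, N8, N4 and C7. Two bonds form: N5-C9 and N4-C7. N5-N8 drops to a single bond, and C9-C7 drops to a single bond. No bond breaks. A double bond joins N8 and N4 in the ring, and the product carries no formal charges. In the product, C9 bears four different groups, namely methoxy, methyl, N5 and C7, and its configuration is drawn as one specific arrangement.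

The two levels differ in how the energy is computed, not in the structures: the geometries are those of B3LYP-D3(BJ)/def2-SVP; the comparison is of electronic energies in the gas phase; each reaction energy is taken between the separate, relaxed molecules of the two sides. This step's reaction energy reads -10.6 kcal/mol at B3LYP/def2-SVP and -20.9 kcal/mol at B3LYP-D3(BJ)/def2-SVP: a shift of -10.3 kcal/mol. Over 636 counted steps of this class, the shift has its median at -7.5 kcal/mol; -9.2 kcal/mol to -6.0 kcal/mol holds eight of ten; among those counted, this step lies under that span. On a further step of the class, its reaction energy at B3LYP/def2-SVP less 7.5 kcal/mol stands for the one at B3LYP-D3(BJ)/def2-SVP, allowing 1.7 kcal/mol (how far that span reaches from its median); the margin is on the shift between the two levels alone, not on how accurate either level is. Worked on this step, -10.6 kcal/mol less 7.5 kcal/mol makes -18.1 kcal/mol; the calculation at B3LYP-D3(BJ)/def2-SVP has -20.9 kcal/mol, a gap of 2.8 kcal/mol, outside the margin.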